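The 4-cyanophenyl member: `N#Cc1ccc([C:3]([C:6]2=[C:7]([CH3:8])CCC2)=[O:9])cc1>>N#Cc1ccc(/[C:3](=[C:6]2\CCC[C:7]2=[CH2:8])[OH:9])cc1`. The isopropyl member: `CC(C)[C:3]([C:6]1=[C:7]([CH3:8])CCC1)=[O:9]>>CC(C)/[C:3](=[C:6]1\CCC[C:7]1=[CH2:8])[OH:9]`.

Taken from left to right as drawn, each of the two reactions is a [1,5] sigmatropic shift of hydrogen from a methyl group, cis to the carbonyl group, to the oxygen of an enone or enal, giving a dienol.

Same core in both reactions. On the left-hand side stands a five-membered carbon ring with a double bond between C6 and C7. C7 carries the methyl carbon C8, with H8 among its hydrogens, and C6 carries the ketone carbon C3, double-bonded to O9. On the right-hand side stands the dienol: C7 carries a methylene end at C8, C6 is double-bonded to the exocyclic carbon C3, and C3 bears a hydroxyl group made up of O9 and the former H8. New on the right-hand side is the H8-O9 bond; gone is the H8-C8 bond. C8-C7 rises to a double bond and C6-C3 rises to a double bond, while C7-C6 drops to a single bond and C3-O9 drops to a single bond. The one group that differs sits on C3, on both sides of both reactions: directly on an atom whose bonds change. In the 4-cyanophenyl member it is a benzene ring joined to C3 through one ring carbon, with the cyano group further off, at the para position of that ring. In the isopropyl member it is a carbon bearing two methyl groups and one hydrogen, joined to C3 through that central carbon.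

Which member has the lower, that is the more negative, reaction energy is said only for differences above 1.0 kcal/mol; in the solvent model no structure is relaxed again: reactants and products stand as optimised in the gas phase; both reaction energies are defined alike: the difference between the reactant and the product, each at its lowest located minimum, with the left-hand side subtracted; only the medium changes; the reaction energies stay electronic and at B3LYP-D3(BJ)/def2-SVP.

Taken in the gas phase, the reaction energy is 10.6 kcal/mol in the 4-cyanophenyl member's case and 13.4 kcal/mol in the isopropyl member's, so that the 4-cyanophenyl member lies 2.8 kcal/mol lower.

The 4-cyanophenyl member has a reaction energy of 11.4 kcal/mol in a conductor-like polarizable continuum model of acetonitrile, the isopropyl member one of 14.6 kcal/mol: the 4-cyanophenyl member is lower in reaction energy by 3.2 kcal/mol.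

The difference, the isopropyl member's reaction energy less the 4-cyanophenyl member's, is what a formal exchange would cost or give: the isopropyl member's reaction forwards together with the 4-cyanophenyl member's backwards.

From the gas phase to the conductor-like model of acetonitrile, +0.8 kcal/mol is the shift of the 4-cyanophenyl member's reaction energy and +1.2 kcal/mol that of the isopropyl member's; the difference between the two changes by 0.4 kcal/mol, from +2.8 kcal/mol to +3.2 kcal/mol.

In this class, where 148 pairs of 120 reactions are counted, a pair's difference changes by a median of 0.3 kcal/mol, against 1.1 kcal/mol for a reaction energy alone, both as sizes; in eight pairs out of ten the change is 0.7 kcal/mol or less; a lower member is named in the gas phase in 89 pairs; in the conductor-like model of acetonitrile that member stays lower in 85, gives way in none, and the call is too close in 4; the pairs counted for the class include this pair.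

For one more pair from the class, no correction is applied: the difference in the gas phase is taken over in the conductor-like model of acetonitrile, and eight times out of ten that misses by 0.7 kcal/mol or less; in 85 of the 89 ranked pairs the lower member stays the same; a difference changes by 0.3 kcal/mol in the median, a reaction energy on its own shifts by 1.1 kcal/mol: at least twice as much; the counts compare one setting with the other and give no verdict on the continuum model.

The rule, applied to this pair, misses by 0.4 kcal/mol, within the 0.7 kcal/mol allowed; the ranking is the same both times: the 4-cyanophenyl member lies lower in the gas phase and in the conductor-like model of acetonitrile.

How often such an estimate holds was counted on some computed cases of the class; for further cases it may hold less often.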